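`c1coc([C:6]2=[CH:3][CH2:8][CH2:7]2)c1>>c1coc([C:6]([CH:3]=[CH2:8])=[CH2:7])c1`

`C1CC1[C:6]1=[CH:3][CH2:8][CH2:7]1>>C1CC1[C:6]([CH:3]=[CH2:8])=[CH2:7]`

The pair shown is made of two reactions of a single class: from left to right as drawn, an electrocyclic ring opening of a cyclobutene each time.

One group separates the two reactions: C6 bears a 2-furyl group in the 2-furyl member and a cyclopropyl group in the cyclopropyl member. The left-hand side of each member is a cyclobutene, a four-membered carbon ring, with the group as its substituent. The ring atoms run C6, C3, C8, C7, and the ring double bond lies between C6 and C3. The right-hand side of each member is an open-chain diene. Between the two sides, C7-C8 breaks, which opens the ring. C6-C3 drops to a single bond. C7-C6 and C3-C8 each rise to a double bond. On both sides the changed group is bonded directly to C6, one of the atoms whose bonds change. C3 and C7 stand next to the atom that carries it, and C8 lies one bond further off.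

What is compared throughout is the electronic reaction energy at B3LYP-D3(BJ)/def2-SVP; both reaction energies are defined alike: the difference between the reactant and the product, each at its lowest located minimum, with the left-hand side subtracted; which member has the lower, that is the more negative, reaction energy is said only for differences above 1.0 kcal/mol; the same structures, those optimised in the gas phase, are used in both media.

For the reaction energy in the gas phase the calculation returns -6.2 kcal/mol for the 2-furyl member and -9.3 kcal/mol for the cyclopropyl member; the cyclopropyl member's reaction energy is the lower of the two, by 3.1 kcal/mol.

In a conductor-like polarizable continuum model of acetonitrile, -6.7 kcal/mol is computed as the reaction energy of the 2-furyl member, -9.9 kcal/mol as that of the cyclopropyl member; the difference comes to 3.2 kcal/mol, and the lower value belongs to the cyclopropyl member.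

The cyclopropyl member's reaction energy less the 2-furyl member's equals the energy of an exchange on paper, in which the cyclopropyl member's reaction runs forwards and the 2-furyl member's backwards.

On going from the gas phase to the conductor-like model of acetonitrile the reaction energy of the 2-furyl member shifts by -0.5 kcal/mol, the one of the cyclopropyl member by -0.6 kcal/mol; the difference between the two changes by 0.1 kcal/mol, from -3.1 kcal/mol to -3.2 kcal/mol.

For this class the count runs over 177 pairs, which draw on 120 reactions: a reaction energy shifts by 0.6 kcal/mol in the median, a difference by 0.3 kcal/mol (sizes only); eight in ten differences change by 0.7 kcal/mol at most; of 114 pairs with a lower member in the gas phase, that member is still the lower in the conductor-like model of acetonitrile in 107, the other one in none, and the call is too close in 7; this pair was itself counted.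

If a further pair from the class is to be judged, take the difference as it stands in the gas phase and use that value in the conductor-like model of acetonitrile: eight pairs out of ten stay within 0.7 kcal/mol; the ranking is kept in 107 of 114 ranked pairs; the 0.3 kcal/mol of a difference compares with 0.6 kcal/mol for a reaction energy on its own: at least double; whether the continuum model is right in itself, these counts do not say.

In this pair the difference changes by 0.1 kcal/mol, within the rule's 0.7 kcal/mol; in the gas phase as in the conductor-like model of acetonitrile, the lower reaction energy belongs to the cyclopropyl member.

How often such an estimate holds was counted on some computed cases of the class; for further cases it may hold less often.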